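The question is what happens to the bonds when the four-membered ring of `c1ccc(C2=N[C@@H](c3ccco3)C2)cc1` opens, and what sets the path to the E-imine apart from the path to the Z-imine.

In the labelled structure `c1ccc([C:6]2=[N:5][C@@H:3](c3ccco3)[CH2:8]2)cc1` the ring holds four atoms: C6, N5, C3 and C8. C6 carries the phenyl group and is double-bonded to N5. C3, the neighbour of N5, carries one hydrogen and the furan ring, attached through the furan carbon next to its oxygen. C8 is a methylene group between C3 and C6. The phenyl group thus sits on a carbon of the ring double bond, and the furan ring sits on the saturated carbon across the ring from it.

Opening the ring changes four bonds. By bond order is meant the Wiberg bond order in the IAO basis, at B3LYP-D3(BJ)/def2-SVP. C8-C3 breaks, C8-C6 rises to a double bond, N5-C3 rises to a double bond, and C6-N5 drops to a single bond. The phenyl group stays on C6 and the furan ring stays on C3, at the two inner and outer positions of an open chain that runs C8, C6, N5, C3.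

Both paths start from the same reactant and change these same bonds, and they go by the name of the product. The E-imine path is `c1ccc([C:6]2=[N:5][C@@H:3](c3ccco3)[CH2:8]2)cc1>>c1ccc([C:6](/[N:5]=[CH:3]/c2ccco2)=[CH2:8])cc1`, ending in `C=C(/N=C/c1ccco1)c1ccccc1`. The Z-imine path is `c1ccc([C:6]2=[N:5][C@@H:3](c3ccco3)[CH2:8]2)cc1>>c1ccc([C:6](/[N:5]=[CH:3]\c2ccco2)=[CH2:8])cc1`, ending in `[CH2:8]=[C:6](/[N:5]=[CH:3]\c1ccco1)c1ccccc1`. The two products differ in the arrangement at the new N5-C3 double bond: in the E-imine the furan ring and C6 stand on opposite sides of it, and in the Z-imine on the same side.

Three things are open. How far has C8-C3 stretched at each transition state? How high is each barrier? What does each path give in reaction energy?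

The two paths share the place of the saddle point along the way: the transition state is central in both paths. The distance to read at each saddle point is that of the breaking bond. The optimised structures have C8-C3 at 2.10 Å at the E-imine transition state, and C8-C3 at 2.17 Å at the Z-imine transition state.

Now the heights. Unless something else is named, an energy here is an electronic energy at ωB97M-V/def2-TZVP on geometries from B3LYP-D3(BJ)/def2-SVP in the gas phase, and a barrier is counted from the reactant at its lowest located minimum. Between the two paths, from the Z-imine path to the E-imine path the barrier in electronic energy above the reactant at its lowest located minimum at ωB97M-V/def2-TZVP//B3LYP-D3(BJ)/def2-SVP in the gas phase goes down by 9.1 kcal/mol, from 40.0 kcal/mol to 30.9 kcal/mol. The E-imine path is favoured over the Z-imine path, of the paths computed. A second pair of barriers stands beside these: the barrier in electronic energy above the reactant at its lowest located minimum at B3LYP-D3(BJ)/def2-SVP in the gas phase on the Z-imine path, 34.5 kcal/mol, is higher than that on the E-imine path, 25.9 kcal/mol.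

The products come next, two open chains with the same atoms in the same sequence. The reaction energy in electronic energy between the separate, relaxed molecules of the two sides at ωB97M-V/def2-TZVP//B3LYP-D3(BJ)/def2-SVP in the gas phase on the Z-imine path, 0.3 kcal/mol, is higher than that on the E-imine path, -2.0 kcal/mol.

And the C8-C3 distance at the transition state, how does it go with the barrier?

In this pair the lower barrier in electronic energy above the reactant at its lowest located minimum at ωB97M-V/def2-TZVP//B3LYP-D3(BJ)/def2-SVP in the gas phase goes with the shorter C8-C3 distance at the transition state.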